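In `CC(C)(C)[S@:2](=[O:4])[S:8][CH2:9]c1ccoc1`, S2 carries a tert-butyl group and a double bond to O4, and a single bond joins it to S8. S2 is a stereocentre as drawn. S8 is also bonded to C9, a methylene carbon with H9 as one of its two hydrogens, and C9 stands on a furan ring, at a ring carbon one atom removed from the ring oxygen. The change as drawn is `CC(C)(C)[S@:2](=[O:4])[S:8][CH2:9]c1ccoc1>>CC(C)(C)[S:2][OH:4].c1cc([CH:9]=[S:8])co1`. As drawn, from left to right, this step is a syn elimination of a thiosulfinate over five centres, giving a thiocarbonyl compound and a sulfenic acid. H9-C9 breaks and H9-O4 forms, moving H9 from carbon to oxygen. S8-S2 breaks, and the one molecule becomes two. C9-S8 rises to a double bond, and C9 in `[S:8]=[CH:9]c1ccoc1` bears the furan ring, one hydrogen and the new thiocarbonyl sulfur. S2-O4 drops to a single bond, and in `CC(C)(C)[S:2][OH:4]` S2 bears the tert-butyl group and O4, while O4 bears the former H9. At the saddle point the reacting atoms S2, S8, C9, H9 and O4 form a ring of five atoms. Gas phase, electronic energies, barriers from the reactant at its lowest located minimum; the geometries come from B3LYP-D3(BJ)/def2-SVP. From M06-2X/def2-TZVP to ωB97M-V/def2-TZVP this step's barrier goes from 25.2 kcal/mol to 27.0 kcal/mol: by +1.8 kcal/mol. Over 96 steps of the class, computed alike, that change has a median of +2.1 kcal/mol; its middle eight tenths run from +1.8 kcal/mol to +2.2 kcal/mol: this step lies at the lower edge of that span. The ωB97M-V/def2-TZVP barrier of a next step computed alike is estimated from its M06-2X/def2-TZVP barrier by adding the class's median, and 0.3 kcal/mol is the allowance: no fewer than eight of ten counted steps lay within the allowance. With no median added, this step's two barriers, 25.2 kcal/mol and 27.0 kcal/mol, are 1.8 kcal/mol apart; after the median is added the sum, 27.3 kcal/mol, stands 0.3 kcal/mol away, within the allowance. This step is one of the 96 steps counted.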